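`COC(=O)c1ccc([C@@H:8]2[CH:9]=[CH:7][CH2:4][S@:3](=O)[O:5]2)cc1`

The ring of atoms in which the bonds change is the six-membered ring S3, O5, C8, C9, C7, C4 of the sultine in `COC(=O)c1ccc([C@@H:8]2[CH:9]=[CH:7][CH2:4][S@:3](=O)[O:5]2)cc1>>COC(=O)c1ccc(/[CH:8]=[CH:9]\[CH:7]=[CH2:4])cc1.O=[S:3]=[O:5]`. As drawn, from left to right, this step is a retro-hetero-Diels-Alder loss of sulfur dioxide from a sultine to a diene. In the reactant, S3 is bonded to the ring oxygen O5, to an oxygen outside the ring and to C4. C4 is a methylene carbon that links S3 to C7. C7 and C9 each bear one hydrogen and share the carbon-carbon double bond of the ring. C8, joined to C9 and O5, bears one hydrogen and a benzene ring, which carries a methyl ester group para to C8. C8 and S3 are both stereocentres as drawn. Two bonds break: C4-S3 and C8-O5. C7-C9 drops to a single bond. C4-C7 rises to a double bond, and C9-C8 rises to a double bond as well. O5-S3 rises to a double bond, and S3 departs with its two oxygens as sulfur dioxide. The new diene is an open chain with a terminal methylene at C4, and the benzene ring on C8 stands cis to C7 across the C9-C8 double bond. At the saddle point the reacting atoms form a ring of six atoms, with an exo shape. One level throughout, B3LYP-D3(BJ)/def2-SVP, gas phase, geometries and harmonic frequencies included; in this class one molecule passes through the saddle point; each barrier is taken from the reactant at its lowest located minimum. The zero-point energy is the vibrational energy left at absolute zero; the saddle point's share less the starting point's is added to the electronic barrier. This step's barrier is 20.7 kcal/mol in electronic energy and 19.0 kcal/mol with zero-point energy: a correction of -1.7 kcal/mol. The class is counted over 324 steps: their median correction is -1.7 kcal/mol, and four in five of them fall between -1.9 kcal/mol and -1.5 kcal/mol; the step told here lies inside that range. An estimate for a further step of the class: its electronic barrier with 1.7 kcal/mol taken off, give or take 0.2 kcal/mol; at least four counted steps in five bear that out. 20.7 kcal/mol less 1.7 kcal/mol leaves 19.0 kcal/mol; computed: 19.0 kcal/mol; the gap, 0.0 kcal/mol, lies inside the margin.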